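How do I read this step from its structures, atom by atom, when a nitrile ylide and an alkyne are the two molecules on the left?

Patiently, and from the groups on the reacting atoms, so begin with the labelled drawing: `C[C:2]#[N+:4][CH2-:7].C[C:1]#[C:8]c1cccc([N+](=O)[O-])c1>>C[C:2]1=[N:4][CH2:7][C:1](C)=[C:8]1c1cccc([N+](=O)[O-])c1`.

As drawn, from left to right, this step is a 1,3-dipolar cycloaddition of a nitrile ylide to an alkyne.

On the left stand two separate molecules. In the ylide, `[CH2-:7][N+:4]#[C:2]C`, a methyl group sits on C2, and C7 is a methylene end with a formal negative charge. The formal positive charge stands on N4. In the alkyne, `C[C:1]#[C:8]c1cccc([N+](=O)[O-])c1`, C1 carries a methyl group and C8 carries a phenyl ring. That ring has a nitro group meta to the ring carbon bound to C8.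

On the right stands one molecule, `C[C:2]1=[N:4][CH2:7][C:1](C)=[C:8]1c1cccc([N+](=O)[O-])c1`, with a five-membered ring of one nitrogen and four carbons. Two bonds are new on this side. C2-C8 forms between the methyl-bearing carbon of the ylide and the aryl-bearing carbon of the alkyne. C7-C1 forms between the methylene end of the ylide and the methyl-bearing carbon of the alkyne.

No pair of bonded atoms comes apart in the drawing: what is gone is one bond out of each triple bond. C8-C1, a triple bond in the alkyne, is a double bond in the ring. The carbon-nitrogen triple bond of the ylide is a double bond in the ring as well. The formal charges on N4 and C7 are absent from the product.

Throughout this class two molecules become one; both reaction energies are differences between the separate, relaxed molecules of the two sides, product side less reactant side; the geometries, the harmonic frequencies and the energies all come from one level, B3LYP-D3(BJ)/def2-SVP in the gas phase.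

This step's reaction energy: -90.3 kcal/mol in electronic energy, -84.8 kcal/mol with zero-point energy; the correction is +5.5 kcal/mol.

The correction is a change in zero-point energy, the energy that every vibration keeps even at absolute zero: one molecule made from two has more vibrations than the two had together.

Class aside, over 22,029 computed steps in which two molecules become one, none larger than 28 non-hydrogen atoms, the correction has a median of +4.5 kcal/mol, and four in five lie between +3.4 kcal/mol and +5.6 kcal/mol; without a class to go by, the estimate is the electronic reaction energy plus 4.5 kcal/mol, give or take 1.1 kcal/mol. That margin comes from the classes counted, most of them cycloadditions, and holds less often outside them.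

Among 296 counted steps of this class the median correction is +5.7 kcal/mol; +5.4 kcal/mol to +6.4 kcal/mol holds four in five; this step's own correction lies inside that range.

To estimate the reaction energy with zero-point energy of a further step of this class, add 5.7 kcal/mol to its electronic reaction energy and allow 0.7 kcal/mol, that range's farthest reach from its median; what the margin covers is the correction's spread, not the error of a reaction energy.

On this step, by the count of molecules alone, -90.3 kcal/mol plus 4.5 kcal/mol gives -85.8 kcal/mol, 1.0 kcal/mol from the computed -84.8 kcal/mol: inside the count's margin of 1.1 kcal/mol.

The class's rule, worked likewise: -90.3 kcal/mol plus 5.7 kcal/mol gives -84.6 kcal/mol, 0.2 kcal/mol from the computed -84.8 kcal/mol, inside the class's margin of 0.7 kcal/mol; on this step the class's rule is the closer of the two.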